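On seeing `C1CCC([S@:8]([S:7][CH3:9])=[O:1])C1>>[CH2:9]=[S:7].C1CCC([S:8][OH:1])C1`, the forecaster pictured a ring of five atoms built from O1, S8, S7, C9 and H9 at the transition state. As drawn, from left to right, this step is a syn elimination of a thiosulfinate over five centres, giving a thiocarbonyl compound and a sulfenic acid. In the reactant, S8 carries the cyclopentyl ring, O1 and S7, and S7 carries the methyl carbon C9. The bond H9-O1 forms, while H9-C9 and S7-S8 break. C9-S7 rises to a double bond and S8-O1 drops to a single bond.

The forecaster reasoned that O1 would reach over and take H9 from C9 as S7-S8 lengthened. The forecaster judged that the cyclopentyl group would matter little for charge developing on the sulfinyl sulfur. It mistook H9 for an unactivated hydrogen, though H9 is α to sulfur and so somewhat activated. The forecaster thought that the sulfinyl oxygen would be a moderately good intramolecular base, and it thought that the sulfur-sulfur bond would stretch easily. The forecaster argued that closing the ring and straining the hydrogen in transit would be the main costs. It reasoned that a weak bond broken would be balanced against a weak carbon-sulfur pi bond formed. The forecaster inferred its barrier from that balance, together with the entropic advantage of a unimolecular fragmentation. For the geometry, the forecaster expected the hydrogen to be roughly midway at the transition state. The breaking H9-C9 bond was thought to be stretched somewhat more than the forming H9-O1 bond would be compressed, because the forecaster thought oxygen the better hydrogen acceptor once the sulfur-sulfur bond had loosened. The forecaster expected a central transition state.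

For the calculation, energies are given in free energy (low modes after Grimme, 1 M) at ωB97M-V/def2-TZVP//B3LYP-D3(BJ)/def2-SVP in the gas phase and a barrier is counted from the reactant at its lowest located minimum, unless something else is named. One set of structures, the saddle point and the minima on both sides as optimised at B3LYP-D3(BJ)/def2-SVP, gives a barrier in free energy (low modes after Grimme, 1 M) above the reactant at its lowest located minimum in the gas phase of 15.1 kcal/mol at B3LYP-D3(BJ)/def2-SVP, 22.6 kcal/mol at B3LYP-D3(BJ)/def2-TZVP, 19.8 kcal/mol at M06-2X/6-31G(d), 26.3 kcal/mol at ωB97X-D/def2-TZVP and 25.6 kcal/mol at ωB97M-V/def2-TZVP. The blind forecast of 30.0 kcal/mol for the barrier in free energy (low modes after Grimme, 1 M) above the reactant at its lowest located minimum at ωB97M-V/def2-TZVP//B3LYP-D3(BJ)/def2-SVP in the gas phase came out 4.4 kcal/mol too high. Across the whole step, the calculation gives a 14.8 kcal/mol reaction energy at ωB97M-V/def2-TZVP//B3LYP-D3(BJ)/def2-SVP in the gas phase, in free energy (low modes after Grimme, 1 M), between the separate, relaxed molecules of the two sides.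

Now the geometry of the passage. The transition state has a single imaginary frequency of 1095i cm-1. On the oxygen side of the moving hydrogen, the path ends with an H9-O1 distance of 0.99 Å at the product end of the path. The same bond passes through an H9-O1 distance of 1.18 Å at the transition state. The forecast of 1.28 Å for H9-O1 came out 0.10 Å too long, which counts as a hit. On the carbon side, the path starts from an H9-C9 distance of 1.11 Å at the reactant end of the path and reaches an H9-C9 distance of 1.43 Å at the transition state. The forecast of 1.38 Å for H9-C9 came out 0.05 Å too short, which counts as a hit. The sulfur-sulfur bond runs from an S7-S8 distance of 2.22 Å at the reactant end of the path to an S7-S8 distance of 2.57 Å at the transition state. In the motion across the saddle, H9-O1 makes up 47% of the stretching of the three forming and breaking bonds in the imaginary mode, H9-C9 makes up 53% of the stretching of the three forming and breaking bonds in the imaginary mode and S7-S8 makes up 0% of the stretching of the three forming and breaking bonds in the imaginary mode.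

The electronic structure comes next, and charges are IAO charges and bond orders are Wiberg bond orders in the IAO basis, at B3LYP-D3(BJ)/def2-SVP. The computed structure shows an H9-O1 bond order of 0.50 at the transition state, an H9-C9 bond order of 0.39 and an S7-S8 bond order of 0.42. Within the ring it also has a C9-S7 bond order of 1.41 and an S8-O1 bond order of 1.08. The moving hydrogen carries a charge of 0.17 e on H9 at the reactant end of the path and then a charge of 0.25 e on H9 at the transition state.

How far has each bond come? H9-O1 has made 61% of its change in bond order, H9-C9 has made 62% of its change in bond order and S7-S8 has made 56% of its change in bond order. Over all three, the three forming and breaking bonds have made 60% of their change in bond order on average, with a synchronicity of 0.97 at the transition state. Along the path the bonds change in one stage. The blind forecast that the transition state would be central holds: the transition state is central.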